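`[CH3:8][OH:4].FC(F)[C:9](C1CCCC1)=[O:3]>>[CH2:8]=[O:4].FC(F)[C@@H:9](C1CCCC1)[OH:3]`

`[CH3:8][OH:4].FC(F)[C:9](c1cccc(C(F)(F)F)c1)=[O:3]>>[CH2:8]=[O:4].FC(F)[C@H:9](c1cccc(C(F)(F)F)c1)[OH:3]`

The two reactions drawn here belong to one class: read from left to right, each is an uncatalysed transfer of two hydrogens from an alcohol to a carbonyl group.

Methanol is the alcohol in both the cyclopentyl member and the 3-(trifluoromethyl)phenyl member, and each of its partners is a ketone with a difluoromethyl group on the carbonyl carbon C9. Methanol contributes C8, which bears H8, and O4, which bears H4. The ketone contributes C9 and its carbonyl oxygen O3. The same bonds change as drawn in both members: H8-C9 forms and H4-O3 forms, while H8-C8 breaks and O4-H4 breaks. H8 passes from carbon to carbon, and H4 passes from oxygen to oxygen. C8-O4 rises to a double bond, and C9-O3 drops to a single bond.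

The one group that is changed is the second substituent on C9, the atom at which the new bond to H8 forms. In the cyclopentyl member this substituent is a saturated five-membered carbon ring, attached to C9 through one ring carbon. In the 3-(trifluoromethyl)phenyl member it is a benzene ring, likewise attached to C9 through one ring carbon, and its trifluoromethyl group sits further off, meta to that point of attachment. The products of each reaction are formaldehyde, formed from C8 and O4, and a secondary alcohol. In that alcohol C9 carries the former H8, the hydroxyl group made up of O3 and the former H4, the difluoromethyl group and the changed substituent.

The numbers compared are electronic energies at B3LYP-D3(BJ)/def2-SVP; two barriers that lie 1.0 kcal/mol or less apart count as too close to call; both media are asked on one set of geometries, optimised in the gas phase; both members' barriers are counted from the separated molecules. The cyclopentyl member's barrier stands at 20.1 kcal/mol and the 3-(trifluoromethyl)phenyl member's at 21.4 kcal/mol in the gas phase; the gap is 1.3 kcal/mol, and the lower barrier is the cyclopentyl member's. For the cyclopentyl member the barrier in a conductor-like polarizable continuum model of acetonitrile is 21.8 kcal/mol, for the 3-(trifluoromethyl)phenyl member it is 23.2 kcal/mol; the gap is 1.4 kcal/mol, and the lower barrier is the cyclopentyl member's. Going from the gas phase to the conductor-like model of acetonitrile, the barrier of the cyclopentyl member moves by +1.7 kcal/mol, that of the 3-(trifluoromethyl)phenyl member by +1.8 kcal/mol; with its sign, as the 3-(trifluoromethyl)phenyl member's barrier less the cyclopentyl member's, the gap reads +1.3 kcal/mol and then +1.4 kcal/mol: a move of 0.1 kcal/mol. For the 250 pairs counted in this class, which 226 reactions make up, barriers move by 2.4 kcal/mol in the median, gaps by 0.4 kcal/mol, each taken without its sign; in eight of ten pairs the gap moves by 0.9 kcal/mol at most; 136 of the pairs have a gap that is called in the gas phase: in the conductor-like model of acetonitrile the order is kept in 111 of these, turned round in none and too close to call in 25; this pair is among those counted. Turning to a further pair of the class, the gap in the gas phase stands for the gap in the conductor-like model of acetonitrile, give or take 0.9 kcal/mol in eight cases of ten; a single barrier is another matter: its median move, 2.4 kcal/mol, is at least twice the gap's, 0.4 kcal/mol; how true the continuum model is lies outside these numbers. For this pair the gap's move is 0.1 kcal/mol: within the 0.9 kcal/mol of eight in ten; the pair's order holds: the cyclopentyl member has the lower barrier in the gas phase and in the conductor-like model of acetonitrile.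

How often such an estimate holds was counted on some computed cases of the class; for further cases it may hold less often.

On the same geometries the more reliable ωB97M-V/def2-TZVP gives gas-phase barriers of 29.8 kcal/mol for the cyclopentyl member and 30.6 kcal/mol for the 3-(trifluoromethyl)phenyl member.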